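Which bonds are broken and made, and which molecules stand on each side, in the step `Clc1ccc([C:6]2=[CH:1][C:2](=[O:10])[C:9](=[O:3])[O:8]2)cc1>>Clc1ccc([C:6]([CH:1]=[C:2]=[O:10])=[O:8])cc1.[C-:9]#[O+:3]`? As drawn, from left to right, this step is a loss of carbon monoxide from a furan-2,3-dione to an alpha-oxoketene.

No bond forms between atoms that are unbonded on the left side; O8-C9 breaks and C9-C2 breaks. The reactant `[O:10]=[C:2]1[CH:1]=[C:6](c2ccc(Cl)cc2)[O:8][C:9]1=[O:3]` is a five-membered ring of four carbons and one oxygen. O8 is the ring oxygen and is bonded to C9, which bears the exocyclic oxygen O3. C2, the ring carbon bonded to C9, bears the exocyclic oxygen O10, giving two adjacent carbonyl groups in the ring. C1 carries one hydrogen, and C6 carries a benzene ring with chlorine para to the point of attachment. The right side holds two molecules. C9 and O3 make up the carbon monoxide `[C-:9]#[O+:3]`, and C9-O3 is drawn double in the reactant and triple in this product. The other product, the alpha-oxoketene `[O:10]=[C:2]=[CH:1][C:6](=[O:8])c1ccc(Cl)cc1`, is an open chain. In it, O8 is bonded to C6 alone: O8-C6 rises to a double bond, a carbonyl group bearing the chlorophenyl ring. C1-C6 drops to a single bond. C2-C1 rises to a double bond. C2 now has two neighbours, doubly bonded to both C1 and O10, and this is the ketene end of the chain.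

Geometries, harmonic frequencies and energies are all computed at B3LYP-D3(BJ)/def2-SVP in the gas phase; each reaction energy is the difference between the separate, relaxed molecules of the two sides: what the product side has, less what the reactant side has; throughout this class one molecule becomes two. This step's reaction energy: 22.2 kcal/mol in electronic energy, 17.8 kcal/mol with zero-point energy; the correction is -4.4 kcal/mol. Every vibration keeps some energy even at absolute zero, its zero-point energy; one molecule ends as two, so some vibrations have turned into free motion, and the product side holds less zero-point energy. Taking every class together, over 8,144 computed steps in which one molecule becomes two, none larger than 24 non-hydrogen atoms, the middle one of the corrections is -3.8 kcal/mol; four in five stay between -5.0 kcal/mol and -2.4 kcal/mol; for any such step of a class not counted here: take 3.8 kcal/mol off its electronic reaction energy; margin 1.4 kcal/mol. Set apart as this class, 350 counted steps show a median correction of -4.3 kcal/mol, with -4.5 kcal/mol to -3.9 kcal/mol for four in five; the step told here stands inside that range. The class's rule gives a further step's reaction energy with zero-point energy as its electronic reaction energy less 4.3 kcal/mol, give or take 0.4 kcal/mol (how far that range reaches from its median); such a margin covers the correction alone and says nothing of how accurate either reaction energy is. This step by the coarser rule: 18.4 kcal/mol, against 17.8 kcal/mol from the calculation, a gap of 0.6 kcal/mol, inside that rule's margin of 1.4 kcal/mol. By the class's median, 22.2 kcal/mol less 4.3 kcal/mol, the estimate for this step is 17.9 kcal/mol: a gap of 0.1 kcal/mol to the computed 17.8 kcal/mol, inside the class's margin of 0.4 kcal/mol; the nearer estimate is the class's. This step's electronic reaction energy is better taken from ωB97M-V/def2-TZVP, which on the same geometries gives +14.0 kcal/mol.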